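What happens to this ring in the step, and how high is its barrier? Look at the groups on the reacting atoms in the drawing: `C[CH:8]1O[C:2](N)=[N:3][CH2:9]1>>C[CH:8]1O[C:2]1(N)[N:3]=[CH2:9]`. An amino group sits on C2, a methyl group and one hydrogen sit on C8, C9 is a methylene carbon, and N3 bears no hydrogen. A carbon-carbon bond forms, a carbon-carbon bond breaks, a carbon-nitrogen single bond becomes a double bond and a carbon-nitrogen double bond becomes a single bond: this step and the other members of its class, steps that start from one molecule, taken from two public data sets and computed anew, share this pattern of bonds. In the steps of one class the same bonds change and the same ones share an atom; the members have at most 10 non-hydrogen atoms. The reactant is a five-membered ring: C2 is bonded to N3 by a double bond, N3 to C9, C9 to C8, and the ring oxygen links C8 back to C2. The C8-C9 bond breaks, and a new C8-C2 bond forms. C9-N3 rises to a double bond, and C2-N3 drops to a single bond. At the saddle point the reacting atoms C2, N3, C9 and C8 form a ring of four atoms. The product holds a new three-membered ring of C2, C8 and the oxygen. In it C2 bears the amino group and N3, C8 bears the methyl group and its hydrogen, and N3 holds a double bond to C9, a methylene end. Measured from the minimum at the reactant end of the path, the two barriers share one level, B3LYP-D3(BJ)/def2-SVP in the gas phase, which also gave geometries and harmonic frequencies; in this class one molecule passes through the saddle point. Zero-point energy is what a molecule's vibrations keep at absolute zero; a barrier takes in its change from starting point to saddle point. For this step the calculation gives 81.8 kcal/mol in electronic energy and 77.5 kcal/mol with zero-point energy: its correction is -4.3 kcal/mol. Among 139 steps of this class the correction runs from -3.7 kcal/mol to -1.7 kcal/mol in four cases of five, with -2.6 kcal/mol as its median; the step told here lies under that range. For a further step of the class: its electronic barrier less 2.6 kcal/mol, margin 1.1 kcal/mol: enough in at least four of five counted steps. What the median correction gives here, 79.2 kcal/mol, misses the computed 77.5 kcal/mol by 1.7 kcal/mol: outside the margin. On the same geometries the more reliable ωB97M-V/def2-TZVP gives this step an electronic barrier of 90.1 kcal/mol.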